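`CS[C:9](=[S:2])[O:7][CH2:3]/[CH:6]=[CH:8]/c1ccco1`

The ring to keep in view has six atoms: S2, C9, O7, C3, C6 and C8, taken in that sequence, with the closing link between C8 and S2. The reaction as drawn is `CS[C:9](=[S:2])[O:7][CH2:3]/[CH:6]=[CH:8]/c1ccco1>>CS[C:9]([S:2][C@@H:8](c1ccco1)[CH:6]=[CH2:3])=[O:7]`. The step drawn here, read from left to right, is a [3,3] rearrangement of an O-allylic thiono compound to the S-allylic thiolo compound, drawn as one step.

Left side, atom by atom. C9 carries the methylthio group, a double bond to S2 and a single bond to O7. O7 is joined to the methylene carbon C3, C3 is joined to C6, and C6 and C8 share the double bond of the allyl chain. C8 also carries the furan ring, attached through the ring carbon next to the ring oxygen.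

Right side. S2 is bonded to C8, and C8 bears one hydrogen, the furan ring and C6, which makes it a stereocentre as drawn. C6 and C3 share the double bond, with C3 as a terminal methylene. C9 still holds the methylthio group and S2, and it has a double bond to O7.

Comparing the two drawings, S2-C8 forms and O7-C3 breaks. Also, C9-O7 rises to a double bond, C3-C6 rises to a double bond, S2-C9 drops to a single bond, and C6-C8 drops to a single bond. The methylthio group and the furan ring stand outside the ring of six.

Conventions for everything below: unless the sentence names something else, read every energy as electronic energy at B3LYP-D3(BJ)/def2-SVP in the gas phase and every barrier as measured from the minimum at the reactant end of the path. Also, charges are IAO charges and bond orders are Wiberg bond orders in the IAO basis.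

Now S2-C8 and O7-C3 on the path: the point at 26% of the stretch of the path in which the bonds change has an electronic energy at B3LYP-D3(BJ)/def2-SVP in the gas phase of 23.3 kcal/mol above the minimum at the reactant end of the path, with 2.78 Å for S2-C8 (bond order 0.16), 1.96 Å for O7-C3 (0.40).

Where does the transition state lie? The transition state comes at 32% of the stretch of the path in which the bonds change. The six atoms of the ring lie there roughly as in the boat form of cyclohexane. The climb to it comes out as a 23.6 kcal/mol barrier at B3LYP-D3(BJ)/def2-SVP in the gas phase, in electronic energy, above the minimum at the reactant end of the path. Beside it stands a 30.1 kcal/mol barrier at ωB97M-V/def2-TZVP//B3LYP-D3(BJ)/def2-SVP in the gas phase, in electronic energy, above the minimum at the reactant end of the path.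

How far have the forming and breaking bonds come at that saddle point? The two forming and breaking bonds have made 45% of their change in bond order at the transition state, on average: by that measure (under 40% early, over 60% late) it is central; where it lies on the way, in per cent of the stretch, is another measure. Which of S2-C8 and O7-C3 has moved further there? At the transition state, O7-C3 is further along than S2-C8. And do these two bonds change together or one after the other? Along the path O7-C3 changes before S2-C8. In numbers, O7-C3 is half changed at 24% of the stretch of the path in which the bonds change, and S2-C8 is half changed at 58% of that stretch. Along the path the bonds change in one stage.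

Next stop for S2-C8 and O7-C3: the point at 48% of the stretch of the path in which the bonds change has an electronic energy at B3LYP-D3(BJ)/def2-SVP in the gas phase of 22.2 kcal/mol above the minimum at the reactant end of the path, with 2.60 Å for S2-C8 (bond order 0.37), 2.28 Å for O7-C3 (0.13). The point at 48% of that stretch is not the path's end: its energy stands 24.9 kcal/mol above the minimum at the product end of the path. The step comes out with a reaction energy of -2.7 kcal/mol at B3LYP-D3(BJ)/def2-SVP in the gas phase, in electronic energy, between the minima at the two ends of the path.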